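Take the reaction as drawn, `[CH:4]#[N+:7][NH-:6].CO[C@H](C)[CH:9]=[O:5]>>CO[C@H](C)[C@@H:9]1[NH:6][N:7]=[CH:4][O:5]1`. Two bonds have to form, C4-O5 and N6-C9, and they close a ring of five atoms: C4, O5, C9, N6 and N7. O5-C9 drops to a single bond, and C4-N7 drops to a double bond.

As drawn, from left to right, this step is a 1,3-dipolar cycloaddition of a nitrile imine to a carbonyl group. Partner A is `[CH:4]#[N+:7][NH-:6]`, which bears C4, N6 and N7, and partner B is `CO[C@H](C)[CH:9]=[O:5]`, which bears O5 and C9.

What sits on the reacting atoms? C4 carries one hydrogen. N7 bears the positive formal charge and N6 the negative one, and N6 has a hydrogen of its own. At the other side of the new ring, C9 carries a hydrogen and a stereocentre bearing a methoxy group and a methyl group, while O5 carries no substituent. In the product C9 has become a stereocentre as well.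

How close have the reacting atoms come at the transition state, where they form a ring of five atoms? The optimised structure has 2.16 Å for C4-O5 and 2.09 Å for N6-C9 at the transition state. The product end of the path has a C4-O5 distance of 1.37 Å at the product end of the path and an N6-C9 distance of 1.47 Å.

The bond orders are of Wiberg's kind, in the IAO basis and the charges are IAO charges, at B3LYP-D3(BJ)/def2-SVP. How much of each new bond is there at the saddle point? C4-O5 has made 22% of its change in bond order at the transition state, and N6-C9 has made 34% of its change in bond order. Put as bond orders, the bond order of C4-O5 at the transition state, 0.24, is smaller than that of N6-C9, 0.35. The remaining bonds of the ring have a C4-N7 bond order of 2.22 at the transition state, an O5-C9 bond order of 1.59 and an N7-N6 bond order of 1.38.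

Where does that put the saddle point between reactants and product? On average the two forming bonds stand at 28% of their change in bond order, and this is an early transition state. Does a stopping point lie along the way? In the calculation, the path runs in one stage.

Which partner gives up electrons on the way to this point? Partner A has given up 0.16 e of charge at the transition state, and partner B has taken up 0.16 e of charge at the transition state.

What does it cost to bend the two molecules into this arrangement? Energies are given in electronic energy at ωB97M-V/def2-TZVP//B3LYP-D3(BJ)/def2-SVP in the gas phase, unless something else is named, and a barrier is counted from the separated molecules. The electronic distortion energy of partner A at B3LYP-D3(BJ)/def2-SVP in the gas phase, 16.3 kcal/mol, is larger than that of partner B, 6.9 kcal/mol. Set against this cost stands an electronic interaction energy of -19.0 kcal/mol between the two distorted partners at the transition state at B3LYP-D3(BJ)/def2-SVP in the gas phase.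

How high, then, is the barrier? The climb comes out as a 5.4 kcal/mol barrier in electronic energy above the separated molecules at ωB97M-V/def2-TZVP//B3LYP-D3(BJ)/def2-SVP in the gas phase. And where does the step end? The step ends with a -59.4 kcal/mol reaction energy in electronic energy between the separate, relaxed molecules of the two sides at ωB97M-V/def2-TZVP//B3LYP-D3(BJ)/def2-SVP in the gas phase.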